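The question is which bonds change in the step `COC(=O)[C:6]1=[C:1](C2CC2)[C@H:8]2CC[C@@H:4]1[C:5]2=[O:9]>>COC(=O)[C:6]1=[CH:4]CC[CH:8]=[C:1]1C1CC1.[C-:5]#[O+:9]` and how high its barrier is. The methyl ester group stands on C6 and the cyclopropyl group on C1, and these two atoms share the double bond C1-C6 of the reactant. Next to them lie the two bridgehead carbons: C8 is bonded to C1, C4 is bonded to C6, and each bridgehead carbon bears one hydrogen. As drawn, from left to right, this step is a cheletropic loss of carbon monoxide from a cyclic ketone to a diene.

The reactant is a bridged bicyclic ketone. As drawn, it holds one six-membered ring and two five-membered rings, and the ketone carbon belongs to both five-membered rings. Three bridges link C8 and C4. One is the ketone carbon C5 with its oxygen O9, the second is the pair C1 and C6, and the third is a chain of two methylene groups. These methylene carbons have no bond on the list of changes.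

The bonds C8-C5 and C4-C5 break, and these are the two bonds that tie C5 to the rest of the molecule. No new bond between two separate atoms forms as drawn. C5 and O9 leave as carbon monoxide, and C5-O9, a double bond in the ketone, is a triple bond in that small molecule. C8-C1 rises to a double bond, C6-C4 rises to a double bond, and C1-C6 drops to a single bond.

The organic product is a six-membered ring with no bridge across it and with two double bonds. C8 and C4 are now alkene carbons, each bearing one hydrogen. C1 bears the cyclopropyl group and C6 the ester group, and these are the two inner carbons of the diene.

Counted from the reactant at its lowest located minimum: electronic energies, gas phase, geometries from B3LYP-D3(BJ)/def2-SVP throughout. -0.9 kcal/mol: by so much this step's barrier moves from B3LYP/def2-SVP, 39.1 kcal/mol, to B3LYP-D3(BJ)/def2-SVP, 38.2 kcal/mol. Its class, 378 steps computed alike, has a median of -1.1 kcal/mol for that change, with eight of ten from -1.8 kcal/mol to -0.6 kcal/mol: this step lies inside that span. The barrier at B3LYP/def2-SVP with the class's median added came within 0.7 kcal/mol of the barrier at B3LYP-D3(BJ)/def2-SVP in eight of ten or more of these steps: allow for as much on a next step of the class. This step's own sum, 38.0 kcal/mol, misses its barrier at B3LYP-D3(BJ)/def2-SVP by 0.2 kcal/mol: within the allowance.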